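`C/[N+:8]([CH2-:4])=[CH:2]/c1ccc(F)cc1.CC(=O)[C:3]#[CH:1]`

Start with the ring of five atoms in which the bonds change, C2, N8, C4, C3 and C1: `C/[N+:8]([CH2-:4])=[CH:2]/c1ccc(F)cc1.CC(=O)[C:3]#[CH:1]>>CC(=O)[C:3]1=[CH:1][C@H:2](c2ccc(F)cc2)[N:8](C)[CH2:4]1`.

As drawn, from left to right, this step is a 1,3-dipolar cycloaddition of an azomethine ylide to an alkyne.

Two molecules stand on the left. The azomethine ylide `[CH2-:4]/[N+:8](C)=[CH:2]\c1ccc(F)cc1` brings three of the ring atoms, the chain C2, N8, C4. In the drawing, N8 carries the formal plus charge, C4 is a methylene end with the formal minus charge, and C2-N8 is a double bond. The para-fluorophenyl ring stands on C2, and a methyl group stands on N8. The alkyne `[CH:1]#[C:3]C(C)=O` brings the other two ring atoms, C1 and C3, joined by a triple bond. C1 is the end that carries a hydrogen; the acetyl group stands on C3.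

One molecule stands on the right: `CC(=O)[C:3]1=[CH:1][C@H:2](c2ccc(F)cc2)[N:8](C)[CH2:4]1`, a five-membered ring with one nitrogen, one carbon-carbon double bond and no formal charges. Two bonds form. C2-C1 forms between the carbon with the aryl ring and the hydrogen-bearing end of the alkyne. C4-C3 forms between the methylene end and the carbon with the acetyl group. Note for later: no link between labelled atoms is lost outright. C2-N8 drops to a single bond, and C1-C3 drops to a double bond. C2 is a stereocentre on the right, drawn as one defined configuration.

The geometries, the harmonic frequencies and the energies all come from one level, B3LYP-D3(BJ)/def2-SVP in the gas phase; the class is one in which two molecules become one; both reaction energies are taken between the separate, relaxed molecules of the two sides, the reactant side's energy being taken off the product side's.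

For this step the calculation gives a reaction energy of -87.3 kcal/mol in electronic energy and of -82.6 kcal/mol with zero-point energy: its correction is +4.7 kcal/mol.

Zero-point energy is what vibrations hold even at absolute zero; where two molecules join, part of their translation and rotation turns into new vibrations, which add to the product side's zero-point energy.

Leaving the class aside and counting all 22,029 computed steps in which two molecules become one, none larger than 28 non-hydrogen atoms, the corrections have their median at +4.5 kcal/mol; +3.4 kcal/mol to +5.6 kcal/mol holds four in five; a step of an unknown class can go by this: add 4.5 kcal/mol to its electronic reaction energy, give or take 1.1 kcal/mol. That count is mostly of cycloadditions, though, and a whole class of any kind can lie outside its margin.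

Set apart as this class, 482 counted steps show a median correction of +4.8 kcal/mol, with +4.2 kcal/mol to +5.8 kcal/mol for four in five; this step lies inside that range.

The reaction energy with zero-point energy of a further step of this class is estimated by its electronic reaction energy plus 4.8 kcal/mol, the margin being 1.0 kcal/mol, as far as that range reaches from the median; neither margin says how accurate a reaction energy is at this level: each measures the spread of the correction.

On this step, by the count of molecules alone, -87.3 kcal/mol plus 4.5 kcal/mol gives -82.8 kcal/mol, 0.2 kcal/mol from the computed -82.6 kcal/mol: inside the count's margin of 1.1 kcal/mol.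

Worked with the class's median, -87.3 kcal/mol plus 4.8 kcal/mol comes to -82.5 kcal/mol, 0.1 kcal/mol from the computed -82.6 kcal/mol, inside the class's margin of 1.0 kcal/mol; the nearer estimate is the class's.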